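Take the drawing first, class: `Clc1c[c:6](=[O:2])[nH:3]cn1.[OH2:5]>>Clc1c[c:6]([OH:2])[n:3]cn1.[OH2:5]`. The ring has six atoms, two of them nitrogen. C6 carries the doubly bonded O2, and its ring neighbour N3 carries H3. Chlorine sits on a ring carbon separated from C6 by one further ring carbon.

The step drawn here, read from left to right, is a tautomerisation by a 1,3-proton shift over one relay molecule. Partner A is `[O:2]=[c:6]1cc(Cl)nc[nH:3]1`, which bears O2, N3, C6 and H3, and partner B is `[OH2:5]`, which bears H5 and O5.

Which bonds have to change? H3-N3 breaks and H3-O5 forms; O5-H5 breaks and O2-H5 forms. C6-O2 drops to a single bond. So you have two bonds to break and two to form, and the open questions are plain. How far has each one come at the transition state? Where does that point lie between the two ends? How high is the climb?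

Start with the geometry. The optimised structure has H3-O5 at 1.12 Å and O2-H5 at 1.39 Å and H3-N3 at 1.43 Å and O5-H5 at 1.10 Å at the transition state. Compare H3-N3 measuring 1.03 Å at the reactant end of the path and O5-H5 measuring 0.98 Å.

How far has each bond travelled? Bond orders are Wiberg bond orders in the IAO basis and charges are IAO charges, at B3LYP-D3(BJ)/ma-def2-SVP (with p functions on hydrogen). H3-N3 stands at 63% of its change in bond order at the transition state, and H3-O5 stands at 63% of its change in bond order. O2-H5 stands at 35% of its change in bond order, and O5-H5 stands at 35% of its change in bond order. Are the bonds at each hydrogen coupled? Along the path H3-O5 and H3-N3 change together, and along the path O2-H5 and O5-H5 change together. What about the carbonyl? You find a bond order of 1.38 for C6-O2 at the transition state.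

Now, where on the path are we? On average the four forming and breaking bonds stand at 49% of their change in bond order, and this is a central transition state. How many stages are there? The path has a single stage.

So how high is it? The setting, unless another is named: electronic energy, ωB97M-V/def2-TZVP//B3LYP-D3(BJ)/ma-def2-SVP (with p functions on hydrogen), a conductor-like polarizable continuum model of water, with a barrier measured from the complex of the two partners; the geometries were optimised in that medium too. The calculation gives a 15.9 kcal/mol barrier at ωB97M-V/def2-TZVP//B3LYP-D3(BJ)/ma-def2-SVP (with p functions on hydrogen) in a conductor-like polarizable continuum model of water, in electronic energy, above the complex of the two partners.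

Which partner pays for the reshaping? Computed separately, the electronic distortion energy of partner A at B3LYP-D3(BJ)/ma-def2-SVP (with p functions on hydrogen) in a conductor-like polarizable continuum model of water, 45.1 kcal/mol, is larger than that of partner B, 8.3 kcal/mol.

And where does the step end? The computed path closes with a reaction energy of 3.3 kcal/mol at ωB97M-V/def2-TZVP//B3LYP-D3(BJ)/ma-def2-SVP (with p functions on hydrogen) in a conductor-like polarizable continuum model of water, in electronic energy, between the minima at the two ends of the path.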